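`O=C[C:9]([CH:8]=[CH2:6])=[CH2:2].C[C:1](c1ccccc1)=[S:7]`

The single change between the two reactions is the group on C9 of the diene: a formyl group in `C=CC(=C)C=O`, a cyano group in `C=CC(=C)C#N`. The partner is the same in both, `CC(=S)c1ccccc1`, and the formyl member is drawn as `O=C[C:9]([CH:8]=[CH2:6])=[CH2:2].C[C:1](c1ccccc1)=[S:7]>>C[C@:1]1(c2ccccc2)[CH2:6][CH:8]=[C:9](C=O)[CH2:2][S:7]1`. The cyano member differs at that one group alone. Two bonds form, C6-C1 and C2-S7, and a six-membered ring closes through C1, C6, C8, C9, C2 and S7. Within that ring C8-C9 rises to a double bond, while C6-C8, C9-C2 and C1-S7 each drop to a single bond. C9 gains no new bond. It stands next to C2, an atom that gains one, and C8 lies between C9 and C6, the other diene terminus that gains one.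

What does replacing the cyano group by the formyl group do to the barrier? Does the exchange act on the bond at the neighbour C2, on the bond at C6, or on both? Where does each member's step end? Energies are given in electronic energy at ωB97M-V/def2-TZVP//B3LYP-D3(BJ)/def2-SVP in the gas phase and a barrier is counted from the separated molecules, unless something else is named. For the barrier itself, going from the cyano member to the formyl member lowers the barrier in electronic energy above the separated molecules at ωB97M-V/def2-TZVP//B3LYP-D3(BJ)/def2-SVP in the gas phase by 2.6 kcal/mol, from 13.2 kcal/mol to 10.6 kcal/mol.

The charges are IAO charges and the bond orders are of Wiberg's kind, in the IAO basis, at B3LYP-D3(BJ)/def2-SVP. In each member's transition state the reacting atoms form a ring of six atoms, and the shape is exo in each. The bond next to the change is C2-S7, and the optimised structures have C6-C1 at 2.76 Å and C2-S7 at 2.11 Å at the transition state of the cyano member, and C6-C1 at 2.72 Å and C2-S7 at 2.08 Å at the transition state of the formyl member. Across the reacting termini, the two members are about the same in the C2-S7 distance, the charge on C6, the charge on C2, the charge on C1 and the charge on S7, all at the transition state. Then comes C6-C1, the new bond at the other end of the diene: C6-C1 at the transition state of the cyano member, 2.76 Å, is longer than that bond at the transition state of the formyl member, 2.72 Å. Which of the two new bonds has come further in each member? At the transition state of the cyano member, C6-C1 is less advanced than C2-S7, and at the transition state of the formyl member, C2-S7 is further along than C6-C1. As for the place of the saddle point on the path, the transition state is central in both members.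

The step ends in the ring drawn above, and the two products can be set side by side: the reaction energy in electronic energy between the separate, relaxed molecules of the two sides at ωB97M-V/def2-TZVP//B3LYP-D3(BJ)/def2-SVP in the gas phase for the formyl member, -43.2 kcal/mol, is lower than that for the cyano member, -40.1 kcal/mol. Returning to the barriers, the barrier in electronic energy above the separated molecules at B3LYP-D3(BJ)/def2-SVP in the gas phase for the cyano member, 5.1 kcal/mol, is higher than that for the formyl member, 2.8 kcal/mol.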